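A: Both reactions share one reacting chain, and the isopropyl member displays it: `CC(C)[C:3]#[N+:4][N-:6][C:7](C1CC1)=[O:1]>>CC(C)[c:3]1[n:4][n:6][c:7](C2CC2)[o:1]1`. C3 carries a triple bond to N4, N4 bears the positive formal charge, N6 bears the negative one, and C7 holds the carbonyl oxygen O1 and a cyclopropyl group. That cyclopropyl group, the chain and the new bond C3-O1 are common to both. In the drawn product, C3, N4, N6, C7 and O1 make up the ring.

B: And what differs?

A: One group, the group on C3. The isobutyl member is `CC(C)C[C:3]#[N+:4][N-:6][C:7](=[O:1])C1CC1`, with a methylene between C3 and the branching carbon. In the isopropyl member the branching carbon is bonded directly to C3.

B: C3 is one of the two atoms joined by the new bond, then. The varied group stands right on a reacting atom. What is open: how high is the barrier in each member, how far has C3-O1 come at each transition state, what charges do C3 and O1 carry there, and where does each step end?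

A: Take the barrier. The level is ωB97M-V/def2-TZVP//B3LYP-D3(BJ)/def2-SVP in the gas phase, the energies are given in electronic energy and a barrier is counted from the reactant at its lowest located minimum, unless something else is named. In the calculation, going from the isopropyl member to the isobutyl member raises the barrier in electronic energy above the reactant at its lowest located minimum at ωB97M-V/def2-TZVP//B3LYP-D3(BJ)/def2-SVP in the gas phase by 1.8 kcal/mol, from 5.5 kcal/mol to 7.3 kcal/mol.

B: Now the transition states. The group sits on C3. The bond to ask about is C3-O1. How far has it come in each member, and what do its two atoms carry at that point?

A: For these questions, bond orders are Wiberg bond orders in the IAO basis and charges are IAO charges, at B3LYP-D3(BJ)/def2-SVP. The two members are about the same in the share of its change in bond order that C3-O1 has made, the charge on C3 and the charge on O1, all at the transition state. As for the position on the path, the transition state is early in both members.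

B: Where does each step end? Both products carry the ring, with the cyclopropyl group on C7 and the varied group on C3.

A: Computed from the optimised structures, the reaction energy in electronic energy between the reactant and the product, each at its lowest located minimum at ωB97M-V/def2-TZVP//B3LYP-D3(BJ)/def2-SVP in the gas phase for the isopropyl member, -38.4 kcal/mol, is lower than that for the isobutyl member, -36.5 kcal/mol.

B: The geometries came from a second method. What are the two barriers with that method alone?

A: There, the barrier in electronic energy above the reactant at its lowest located minimum at B3LYP-D3(BJ)/def2-SVP in the gas phase for the isobutyl member, 9.3 kcal/mol, is higher than that for the isopropyl member, 6.9 kcal/mol.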